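`c1cc(Cl)ccc1N([C@@H](n1c2ccc(O)cc2ccc1=O)c1ccc(OC)cc1)[C:8]([O:5][C:6](C)([CH3:4])C)=[O:7]`

The forecaster thought of the tertiary center at C6 on seeing `c1cc(Cl)ccc1N([C@@H](n1c2ccc(O)cc2ccc1=O)c1ccc(OC)cc1)[C:8]([O:5][C:6](C)([CH3:4])C)=[O:7]>>Clc1ccc(N([C@@H](n2c3ccc(cc3ccc2=O)O)c2ccc(OC)cc2)[C:8]([OH:7])=[O:5])cc1.C[C:6](=[CH2:4])C`.

Read left to right, the step is a loss of isobutene from a tert-butyl carbamate.

What can be read off the drawing? In the reactant, O5 links the carbonyl carbon C8 to C6, O7 is the carbonyl oxygen on C8, and H4 is bonded to the methyl carbon C4. In the products, the former H4 is bonded to O7, and C6 and C4 make up the double bond of isobutene. O7-H4 forms, while O5-C6 and C4-H4 break. C8-O7 turns into a single bond, C8-O5 rises to a double bond, and C6-C4 becomes double.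

The forecaster reasoned that a tertiary center would stabilize positive charge well. It expected O5-C6 to stretch ahead of the hydrogen transfer. It pictured tert-butyl cation character on C6 paired with a carbamate anion. The forecaster argued that H4 would move to O7 as a late proton shift. It expected C4-H4 to stretch less than O5-C6. The forecaster thought that the nitrogen would donate into the carbonyl and that O7 would capture H4 the more easily. It reasoned that the chlorophenyl group and the quinolinone substituent would draw density off that nitrogen, and it thought that the carbamate would leave the more readily. The forecaster argued that the separated charges would find no stabilization in the gas phase, and it judged that this would raise the barrier.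

Three things have to be known, then: two lengths and one energy. What does O5-C6 measure in the reactant and at the transition state? The computation gives an O5-C6 length of 1.46 Å at the path's start and O5-C6 measuring 2.18 Å at the saddle. The forecast of 2.35 Å for O5-C6 is 0.17 Å longer than the calculated value.

And the bond that H4 gives up? The optimised structures show C4-H4 measuring 1.09 Å at the path's start and C4-H4 measuring 1.26 Å at the transition state. The forecast of 1.28 Å for C4-H4 is 0.02 Å longer than the calculated value.

What does the forming contact O7-H4 measure? The computed geometries have O7-H4 measuring 1.39 Å in the transition state and O7-H4 measuring 0.98 Å at the path's product end.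

How much bonding do these three contacts carry? Wiberg bond orders are those of GFN2-xTB. The three stand at an O5-C6 bond order of 0.20 at the transition state, a C4-H4 bond order of 0.54 and an O7-H4 bond order of 0.29. And the bonds among the heavy atoms, C8-O7, C8-O5 and C6-C4? They stand at a C8-O7 bond order of 1.34, a C8-O5 bond order of 1.44 and a C6-C4 bond order of 1.36.

Only the energy remains. The measure is gas-phase electronic energy, from the starting minimum. OrbMol v2 (a neural network potential) supplied energies and structures. The potential approximates ωB97M-V in def2-TZVPD. Each electronic energy holds a correction from a small network trained on related steps at the potential's target DFT level.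

How do the two sides of the step compare? The step carries an 11.7 kcal/mol reaction energy, between the two end minima, where the products stay together as one complex. How high is the saddle point itself? The calculation arrives at a 40.7 kcal/mol barrier. The blind forecast of 38.0 kcal/mol for the barrier lies 2.7 kcal/mol under the calculated value. The barrier is that of one initial conformer. The electronic energies include no zero-point energy, while a hydrogen moves in this step.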